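Bonds that change, reading `FC(F)(F)[C:5]1=[C:4](Br)[CH2:7][C:2](=[O:6])[CH2:9]1>>[O+:6]#[C-:2].FC(F)(F)[C:5]([C:4](Br)=[CH2:7])=[CH2:9]`: C7-C2 and C9-C2 break. C7-C4 rises to a double bond, C5-C9 rises to a double bond, and C4-C5 drops to a single bond. C2-O6, double in the ketone, is triple in carbon monoxide as drawn. C4 keeps its bromine and C5 keeps its trifluoromethyl group, while C7 and C9 end up as methylene ends.

As drawn, from left to right, this step is a cheletropic loss of carbon monoxide from a cyclic ketone to a diene.

Note to self, two questions. How high is the saddle point between these two ends? And how many numbers can honestly be called its barrier?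

Baseline convention: what follows is electronic energy at ωB97M-V/def2-TZVP on geometries from B3LYP-D3(BJ)/def2-SVP in the gas phase wherever nothing else is named, with each barrier counted from the reactant at its lowest located minimum. On that footing the calculation finds a barrier in electronic energy above the reactant at its lowest located minimum at ωB97M-V/def2-TZVP//B3LYP-D3(BJ)/def2-SVP in the gas phase that comes to 56.4 kcal/mol.

Now walk through the kinds of energy, same saddle point each time. Vibrations come in with the zero-point term, and the computed result is a barrier in electronic energy with zero-point energy above the reactant at its lowest located minimum at ωB97M-V/def2-TZVP//B3LYP-D3(BJ)/def2-SVP in the gas phase that comes to 54.0 kcal/mol.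

The enthalpy of activation is the enthalpy difference between the transition state and the reactant, thermal terms included. For this ketone the calculation has a barrier in enthalpy above the reactant at its lowest located minimum at ωB97M-V/def2-TZVP//B3LYP-D3(BJ)/def2-SVP in the gas phase that comes to 54.3 kcal/mol.

Free energy comes after that, starting with the harmonic treatment. Here the ketone faces a barrier in free energy (harmonic, 1 atm) above the reactant at its lowest located minimum at ωB97M-V/def2-TZVP//B3LYP-D3(BJ)/def2-SVP in the gas phase that comes to 54.1 kcal/mol. Changing the standard state gives a barrier in free energy (harmonic, 1 M) above the reactant at its lowest located minimum at ωB97M-V/def2-TZVP//B3LYP-D3(BJ)/def2-SVP in the gas phase that comes to 54.1 kcal/mol.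

The low modes get their own treatment, which brings a barrier in free energy (low modes after Grimme, 1 atm) above the reactant at its lowest located minimum at ωB97M-V/def2-TZVP//B3LYP-D3(BJ)/def2-SVP in the gas phase that comes to 54.0 kcal/mol. Keep that treatment, change the standard state, and the entry is a barrier in free energy (low modes after Grimme, 1 M) above the reactant at its lowest located minimum at ωB97M-V/def2-TZVP//B3LYP-D3(BJ)/def2-SVP in the gas phase that comes to 54.0 kcal/mol.

Back to bare electronic energy, with the geometries frozen and the method swapped. With the saddle point and the minima on both sides kept as optimised at B3LYP-D3(BJ)/def2-SVP, the barrier in electronic energy above the reactant at its lowest located minimum in the gas phase comes to 55.1 kcal/mol at B3LYP-D3(BJ)/def2-SVP, 53.1 kcal/mol at B3LYP-D3(BJ)/6-31G(d), 58.7 kcal/mol at PBE0-D3(BJ)/def2-TZVP and 56.4 kcal/mol at ωB97M-V/def2-TZVP.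

Each alternative also has its own shift to write down. Set against B3LYP-D3(BJ)/def2-SVP, B3LYP-D3(BJ)/6-31G(d)//B3LYP-D3(BJ)/def2-SVP lowers the barrier, counted from the reactant at its lowest located minimum, by 2.0 kcal/mol, both in electronic energy in the gas phase. Set against B3LYP-D3(BJ)/def2-SVP, PBE0-D3(BJ)/def2-TZVP//B3LYP-D3(BJ)/def2-SVP raises the barrier, counted from the reactant at its lowest located minimum, by 3.6 kcal/mol, both in electronic energy in the gas phase.

Last on the list are the continuum media, one at a time. Going from the gas phase to a conductor-like polarizable continuum model of acetonitrile at B3LYP-D3(BJ)/def2-SVP, in electronic energy, raises the barrier, counted from the reactant at its lowest located minimum, by 1.5 kcal/mol. Going from the gas phase to the SMD (solvation model based on density) continuum model of acetonitrile at B3LYP-D3(BJ)/def2-SVP, in electronic energy, raises the barrier, counted from the reactant at its lowest located minimum, by 3.7 kcal/mol. Going from the gas phase to a conductor-like polarizable continuum model of toluene at B3LYP-D3(BJ)/def2-SVP, in electronic energy, moves the barrier, counted from the reactant at its lowest located minimum, by 0.9 kcal/mol, which counts as about the same. Going from the gas phase to the SMD (solvation model based on density) continuum model of toluene at B3LYP-D3(BJ)/def2-SVP, in electronic energy, raises the barrier, counted from the reactant at its lowest located minimum, by 3.2 kcal/mol.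

Where does all this lead? The ring is gone, and carbon monoxide stands beside the diene `C=C(Br)C(=C)C(F)(F)F`. For this change the calculation assigns a 29.5 kcal/mol reaction energy in electronic energy between the minima at the two ends of the path at B3LYP-D3(BJ)/def2-SVP in the gas phase. The companion entry is a 24.6 kcal/mol reaction energy in electronic energy between the minima at the two ends of the path at ωB97M-V/def2-TZVP//B3LYP-D3(BJ)/def2-SVP in the gas phase.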